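Seeing `CO[C:5]1=[CH:6][S:2][C:7](C)(C)[CH:3]=[CH:9]1>>CO/[C:5]([CH:6]=[S:2])=[CH:9]/[CH:3]=[C:7](C)C`, the forecaster thought of C7 and its two methyl groups.

Let us go round the left-hand structure on the board before we follow that thought. The ring has six atoms: S2, C6, C5, C9, C3 and C7. It carries the methoxy group on C5 and both methyl groups on C7, and its double bonds are drawn between C5 and C6 and between C3 and C9. On the right-hand side the ring is open. S2-C7 breaks, and S2-C6, C9-C5 and C7-C3 each rise to a double bond, while C3-C9 and C5-C6 each drop to a single bond.

The step drawn here, read from left to right, is a six-electron ring opening of a 2H-thiopyran, in which the bond from sulfur to the saturated ring carbon breaks, to an open-chain thiocarbonyl compound with a cis middle double bond.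

Now back to the forecaster's reasoning. The forecaster reasoned that C7 would develop partial positive or radical-like character as the bond stretched, and that the methyl groups would stabilize it. It argued that the oxygen of the methoxy group would donate through C5 into the developing thiocarbonyl, and that this would lower the cost of breaking the carbon-sulfur bond, but the premise is mistaken: in the open chain that oxygen donates towards C9, not into the thiocarbonyl. The forecaster judged that sulfur would make a weaker double bond to carbon than oxygen would, and that the open chain would be less stabilized than an oxygen analogue. It expected the opening to be roughly thermoneutral to mildly uphill in free energy. It concluded that the transition state should be late, past the midpoint of the path. The forecaster pictured the breaking bond as long enough for the ring to be largely opened, and as short enough that overlap along it would still guide the motion. The forecaster judged that the help it expected from the methoxy and methyl groups should be set against the reluctance of sulfur, and it concluded with one firm figure for the barrier.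

Now we turn to the calculation, and we begin at the breaking bond. The optimised structures have S2-C7 at 1.86 Å at the reactant end of the path and S2-C7 at 2.64 Å at the transition state. The forecast of 2.35 Å for S2-C7 proved 0.29 Å too short.

How far has each bond come at the saddle point? The charges are IAO charges and the bond orders are of Wiberg's kind, in the IAO basis, at B3LYP-D3(BJ)/def2-SVP. For the bond that breaks we find S2-C7 with a bond order of 0.28 at the transition state. Going on round the ring, we find S2-C6 with a bond order of 1.51, C7-C3 with a bond order of 1.46 and C9-C5 with a bond order of 1.36. The two ring bonds drawn double on the left stand as C3-C9 with a bond order of 1.39 and C5-C6 with a bond order of 1.32. S2-C7 has made 74% of its change in bond order. As to the position of the saddle point, the blind forecast that the transition state would be late holds: the saddle point is late. The path runs in one stage.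

What happens to the charges on the two atoms of the breaking bond? For sulfur the calculation has a charge of 0.15 e on S2 at the reactant end of the path and then a charge of -0.07 e on S2 at the transition state. C7 has a charge of -0.01 e on C7 at the reactant end of the path and then a charge of 0.11 e on C7 at the transition state.

That brings us to the energies. Energies are given in free energy (harmonic, 1 atm) at ωB97M-V/def2-TZVP//B3LYP-D3(BJ)/def2-SVP in the gas phase and a barrier is counted from the reactant at its lowest located minimum, unless something else is named. For the whole step from ring to chain we have a reaction energy that comes to 17.2 kcal/mol in free energy (harmonic, 1 atm) between the reactant and the product, each at its lowest located minimum at ωB97M-V/def2-TZVP//B3LYP-D3(BJ)/def2-SVP in the gas phase. At this level the opening is further uphill than the forecaster expected.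

What of the surroundings? At B3LYP-D3(BJ)/def2-SVP, in electronic energy, the SMD (solvation model based on density) continuum model of acetonitrile in place of the gas phase moves the barrier, counted from the reactant at its lowest located minimum, by 0.4 kcal/mol: the two values count as about the same. At B3LYP-D3(BJ)/def2-SVP, in electronic energy, the SMD (solvation model based on density) continuum model of toluene in place of the gas phase moves the barrier, counted from the reactant at its lowest located minimum, by 0.3 kcal/mol: the two values count as about the same.

Last on the board comes the barrier, method by method. On the geometries optimised at B3LYP-D3(BJ)/def2-SVP, the saddle point's and those of the minima on both sides, the barrier in free energy (harmonic, 1 atm) above the reactant at its lowest located minimum in the gas phase comes to 22.7 kcal/mol at B3LYP-D3(BJ)/def2-SVP, 21.6 kcal/mol at B3LYP/6-31G(d), 29.0 kcal/mol at M06-2X/6-311+G(d,p), 30.1 kcal/mol at M06-2X/def2-TZVP and 31.8 kcal/mol at ωB97M-V/def2-TZVP. The blind forecast of 27.0 kcal/mol for the barrier in free energy (harmonic, 1 atm) above the reactant at its lowest located minimum at ωB97M-V/def2-TZVP//B3LYP-D3(BJ)/def2-SVP in the gas phase proved 4.8 kcal/mol too low.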